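Bonds to make in `C=C[C:7]#[N+:6][O-:2].COC(=O)[C:5]#[C:8]C(F)(F)F>>C=C[c:7]1[n:6][o:2][c:8](C(F)(F)F)[c:5]1C(=O)OC`: C7-C5 and O2-C8. Bonds to break outright: none; C7-N6 and C5-C8 are the two triple bonds that end as double bonds in a Kekulé drawing of the product, and N6-O2 is a single bond on both sides as drawn. As drawn, from left to right, this step is a 1,3-dipolar cycloaddition of a nitrile oxide to an alkyne.

The nitrile oxide `C=C[C:7]#[N+:6][O-:2]` is a three-atom chain, C7, N6, O2, with a formal plus on N6 and a formal minus on O2. Its carbon end, C7, carries a vinyl group as its one substituent. The alkyne `COC(=O)[C:5]#[C:8]C(F)(F)F` is an internal one with two different ends: C5 carries the methyl ester group and C8 the trifluoromethyl group, so neither alkyne carbon bears a hydrogen. The alkyne can pair with the chain in two ways, and the one drawn here joins the ester-bearing C5 to C7 and the trifluoromethyl-bearing C8 to O2. N6 takes on no new partner; it stays between C7 and O2. The vinyl group, the ester group and the trifluoromethyl group keep all their own bonds as drawn. At the saddle point the reacting atoms O2, N6, C7, C5 and C8 form a ring of five atoms. The product `C=C[c:7]1[n:6][o:2][c:8](C(F)(F)F)[c:5]1C(=O)OC` is a neutral isoxazole: a five-membered ring closed by the two new bonds, with the vinyl group on C7, the ester group on C5 and the trifluoromethyl group on C8, and the formal charges gone.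

Gas phase, electronic energies, barriers from the separated molecules; the geometries come from B3LYP-D3(BJ)/def2-SVP. From B3LYP-D3(BJ)/def2-SVP to ωB97M-V/def2-TZVP this step's barrier goes from 6.2 kcal/mol to 9.6 kcal/mol: by +3.4 kcal/mol. Over 107 steps of the class, computed alike, that change has a median of +4.4 kcal/mol; its middle eight tenths run from +3.4 kcal/mol to +6.1 kcal/mol: this step lies at the lower edge of that span. The barrier at B3LYP-D3(BJ)/def2-SVP with the class's median added came within 1.7 kcal/mol of the barrier at ωB97M-V/def2-TZVP in eight of ten or more of these steps: allow for as much on a next step of the class. This step's own sum, 10.6 kcal/mol, misses its barrier at ωB97M-V/def2-TZVP by 1.0 kcal/mol: within the allowance.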